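Start with the drawing, because everything here can be read from it: `CC(C)Oc1ccc[c:3](-[c:1]2[n:2][o:7][c:4](=O)[o:9]2)c1>>CC(C)Oc1ccc[c:3]([N:2]=[C:1]=[O:9])c1.O=[C:4]=[O:7]`. On the left, an aryl ring carries an isopropoxy group and, meta to that group, a heterocycle with five ring atoms. The aryl carbon C3 is joined to C1, a ring carbon that also bears N2 and O9. N2 is bonded to O7, and C4 sits between O7 and O9 with a carbonyl oxygen of its own. The isopropoxy group takes no part in any bond that changes as drawn.

The step drawn here, read from left to right, is a loss of carbon dioxide from a dioxazolone to an isocyanate (the Lossen type).

On the right, the aryl group has moved from carbon to nitrogen: the new bond C3-N2 forms, while C3-C1, N2-O7 and C4-O9 break. C1-O9 rises to a double bond in the isocyanate, and O7-C4 rises to a double bond in carbon dioxide.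

The forecaster reasoned that the nitrogen-oxygen bond must give way well before the carbon dioxide forms, and it expected the move of the aryl group to need some reorganization. The forecaster thought carbon dioxide and the isocyanate both very stable products, so it expected the reaction to run downhill.

How high is the climb? What follows is electronic energy at ωB97M-V/def2-TZVP on geometries from B3LYP-D3(BJ)/def2-SVP in the gas phase wherever nothing else is named, with each barrier counted from the reactant at its lowest located minimum. The calculation finds a barrier of 45.1 kcal/mol in electronic energy above the reactant at its lowest located minimum at ωB97M-V/def2-TZVP//B3LYP-D3(BJ)/def2-SVP in the gas phase. The blind forecast of 36.0 kcal/mol for the barrier in electronic energy above the reactant at its lowest located minimum at ωB97M-V/def2-TZVP//B3LYP-D3(BJ)/def2-SVP in the gas phase came out 9.1 kcal/mol too low.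

That is the bare number, and a working chemist will meet others for the same saddle point. Zero-point energy is the energy of vibration that a molecule keeps even in its lowest state. Counting it gives a barrier of 41.9 kcal/mol in electronic energy with zero-point energy above the reactant at its lowest located minimum at ωB97M-V/def2-TZVP//B3LYP-D3(BJ)/def2-SVP in the gas phase. Enthalpy comes next, with a barrier of 42.6 kcal/mol in enthalpy above the reactant at its lowest located minimum at ωB97M-V/def2-TZVP//B3LYP-D3(BJ)/def2-SVP in the gas phase. The harmonic treatment of free energy brings a barrier of 40.7 kcal/mol in free energy (harmonic, 1 atm) above the reactant at its lowest located minimum at ωB97M-V/def2-TZVP//B3LYP-D3(BJ)/def2-SVP in the gas phase. Treating the low modes after Grimme brings a barrier of 41.0 kcal/mol in free energy (low modes after Grimme, 1 atm) above the reactant at its lowest located minimum at ωB97M-V/def2-TZVP//B3LYP-D3(BJ)/def2-SVP in the gas phase. The other standard state has a barrier of 40.7 kcal/mol in free energy (harmonic, 1 M) above the reactant at its lowest located minimum at ωB97M-V/def2-TZVP//B3LYP-D3(BJ)/def2-SVP in the gas phase and a barrier of 41.0 kcal/mol in free energy (low modes after Grimme, 1 M) above the reactant at its lowest located minimum at ωB97M-V/def2-TZVP//B3LYP-D3(BJ)/def2-SVP in the gas phase. Going from electronic energy to free energy (low modes after Grimme, 1 M) at B3LYP-D3(BJ)/def2-SVP in the gas phase lowers the barrier, counted from the reactant at its lowest located minimum, by 4.1 kcal/mol.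

Now to where the step leads. The path ends with a -41.3 kcal/mol reaction energy in electronic energy between the minima at the two ends of the path at ωB97M-V/def2-TZVP//B3LYP-D3(BJ)/def2-SVP in the gas phase. The path also has a -46.2 kcal/mol reaction energy in electronic energy between the minima at the two ends of the path at B3LYP-D3(BJ)/def2-SVP in the gas phase. The step shows a -37.4 kcal/mol reaction energy in electronic energy between the separate, relaxed molecules of the two sides at ωB97M-V/def2-TZVP//B3LYP-D3(BJ)/def2-SVP in the gas phase. The blind forecast of -48.0 kcal/mol for the reaction energy in electronic energy between the separate, relaxed molecules of the two sides at ωB97M-V/def2-TZVP//B3LYP-D3(BJ)/def2-SVP in the gas phase came out 10.6 kcal/mol too low.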